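`O=c1o[c:8](-c2ccccc2)[cH:7][cH:2][cH:5]1.Cl[C:4]#[CH:3]>>O=C1O[C@@:8]2(c3ccccc3)[CH:7]=[CH:2][C@@H:5]1[CH:3]=[C:4]2Cl`

`O=c1o[c:8](-c2ccccc2)[cH:7][cH:2][cH:5]1.[CH:3]#[CH:4]>>O=C1O[C@@:8]2(c3ccccc3)[CH:7]=[CH:2][C@@H:5]1[CH:3]=[CH:4]2`

As drawn, from left to right, either reaction is a Diels-Alder reaction of a 2-pyrone with an alkyne.

Both reactions start from one and the same pyrone: a six-membered ring of five carbons and one oxygen, with a carbonyl group on one side of that oxygen and a phenyl-bearing carbon on the other. In this pyrone, C8 bears the phenyl group and is bonded to the ring oxygen, C5 is bonded to the carbonyl carbon, and C7 and C2 lie between them, so the diene runs C8, C7, C2, C5. The alkyne partner is chloroethyne in the chloro member and ethyne in the hydrogen member.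

Both members make the same two new bonds: C5-C3 forms and C8-C4 forms. No bond breaks. C3-C4 drops to a double bond. In the pyrone ring, C7-C8 drops to a single bond, C5-C2 drops to a single bond, and C2-C7 rises to a double bond.

The one change is the group on C4: a chlorine atom in the chloro member, a hydrogen atom in the hydrogen member. C4 is itself a reacting atom, the one that gains the bond to C8. C3 bears a hydrogen in both members.

Each product is a bicyclic lactone with C5 and C8 as bridgeheads. Three two-atom bridges link them: the ester unit, C2-C7 and C3-C4.

The two barriers have one kind of zero: the separated molecules; the numbers compared are electronic energies at B3LYP-D3(BJ)/def2-SVP; no structure is optimised anew in the solvent model: the geometries are the gas-phase ones; gaps of 1.0 kcal/mol or less are left uncalled. The chloro member's barrier stands at 18.6 kcal/mol and the hydrogen member's at 19.8 kcal/mol in the gas phase, a gap of 1.2 kcal/mol with the chloro member as the lower. In a conductor-like polarizable continuum model of acetonitrile the barrier is 19.7 kcal/mol for the chloro member and 21.5 kcal/mol for the hydrogen member, a gap of 1.8 kcal/mol with the chloro member as the lower. Set against the gas phase, the conductor-like model of acetonitrile moves the chloro member's barrier by +1.1 kcal/mol and the hydrogen member's by +1.7 kcal/mol; with its sign, as the hydrogen member's barrier less the chloro member's, the gap reads +1.2 kcal/mol and then +1.8 kcal/mol: a move of 0.6 kcal/mol. Taking the counted pairs of the class together, 533 pairs of 315 reactions, the same change of medium moves a barrier by 1.2 kcal/mol in the median and a pair's gap by 0.5 kcal/mol, sizes without sign; eight of ten gaps move by 0.9 kcal/mol or less; counted over the 344 pairs whose gap is called in the gas phase: the same order in the conductor-like model of acetonitrile in 308, the other order in none, too close to call in 36; this pair is among those counted. When a further pair of the class is taken up, take the gap in the gas phase as the estimate of the gap in the conductor-like model of acetonitrile, usually to within 0.9 kcal/mol; against a gap's 0.5 kcal/mol, a barrier's own median move is 1.2 kcal/mol: twice as much or more; how true the continuum model is lies outside these numbers. Here the gap moves by 0.6 kcal/mol and so lies within the 0.9 kcal/mol that eight of ten keep; the chloro member has the lower barrier in the gas phase and in the conductor-like model of acetonitrile alike: the order holds.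

How often such an estimate holds was counted on some computed cases of the class; for further cases it may hold less often.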